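`CC(C)(C)[C:4]1=[CH:6][C@H:1]2[CH:7]=[CH:9][C@@H:3]1[CH2:8][CH2:5]2>>CC(C)(C)[c:4]1[cH:6][cH:1][cH:7][cH:9][cH:3]1.[CH2:8]=[CH2:5]`

`N#Cc1ccc([C:4]2=[CH:6][C@@H:1]3[CH:7]=[CH:9][C@H:3]2[CH2:8][CH2:5]3)cc1>>N#Cc1ccc(-[c:4]2[cH:6][cH:1][cH:7][cH:9][cH:3]2)cc1.[CH2:8]=[CH2:5]`

The pair shown is made of two reactions of a single class: from left to right as drawn, a retro-Diels-Alder loss of an alkene from a bicyclooctadiene to an arene each time.

Notes to self: what stays the same in the tert-butyl member and the 4-cyanophenyl member is the labelled core. A six-membered ring runs C4, C6, C1, C7, C9, C3, and a two-carbon bridge, C8-C5, spans it from C3 to C1. Each left-hand side is one molecule with this core, with double bonds at C6-C4 and C9-C7. Each right-hand side is two molecules: ethene, built from C8 and C5, and an arene whose six-membered ring holds the other six labelled carbons.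

Two bonds break in both members, C1-C5 and C3-C8. No link appears between atoms that were unconnected on the left. C8-C5 rises to a double bond. In the ring, C1-C6, C1-C7, C4-C3 and C3-C9 gain double-bond character, while C6-C4 and C9-C7, drawn double on the left, become arene ring bonds.

The changed group is the one on C4: tert-butyl in one member, 4-cyanophenyl in the other. It stays on C4 on both sides. That places it on an atom with two changing ring bonds, C6-C4 and C4-C3, and next to C3, which loses C3-C8. C1, which loses C1-C5, lies two ring bonds from C4, through C6. On the right, the group stands on the arene, in a separate molecule from C8 and C5. The cyano group stands at the phenyl ring position opposite the link to C4.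

Reaction energies are ranked with their signs, the more negative being the lower, and not ranked at 1.0 kcal/mol or less apart; at neither level is a structure relaxed again: reactants and products stand as optimised at B3LYP-D3(BJ)/def2-SVP; both reaction energies are defined alike: the difference between the separate, relaxed molecules of the two sides, with the left-hand side subtracted; what is compared throughout is the electronic reaction energy in the gas phase.

The tert-butyl member has a reaction energy of -0.7 kcal/mol at B3LYP-D3(BJ)/def2-SVP, the 4-cyanophenyl member one of -1.5 kcal/mol: a difference of 0.8 kcal/mol, too close to call.

At ωB97M-V/def2-TZVP, 3.1 kcal/mol is computed as the reaction energy of the tert-butyl member, 1.8 kcal/mol as that of the 4-cyanophenyl member; the two differ by 1.3 kcal/mol, with the 4-cyanophenyl member the lower.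

The difference, the 4-cyanophenyl member's reaction energy less the tert-butyl member's, is itself a reaction energy: that of a formal exchange, the 4-cyanophenyl member's reaction run forwards and the tert-butyl member's run backwards.

On going from B3LYP-D3(BJ)/def2-SVP to ωB97M-V/def2-TZVP the reaction energy of the tert-butyl member shifts by +3.8 kcal/mol, the one of the 4-cyanophenyl member by +3.3 kcal/mol; with its sign, the difference is -0.8 kcal/mol before and -1.3 kcal/mol after the change, 0.5 kcal/mol apart.

In this class, where 86 pairs of 83 reactions are counted, by size, reaction energies shift by 4.4 kcal/mol in the median and differences change by 0.3 kcal/mol; eight in ten differences change by no more than 0.8 kcal/mol; a lower member can be named at B3LYP-D3(BJ)/def2-SVP in 40 pairs: at ωB97M-V/def2-TZVP the same member is lower in 30, the other in none, and the call is too close in 10; this pair was itself counted.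

For a pair of the class that was not counted, no correction is applied: the difference at B3LYP-D3(BJ)/def2-SVP is taken over at ωB97M-V/def2-TZVP, and eight times out of ten that misses by 0.8 kcal/mol or less; the ranking is kept in 30 of 40 ranked pairs; for a single reaction energy the median shift is 4.4 kcal/mol, two times the difference's 0.3 kcal/mol or more; the counts compare one setting with the other and give no verdict on either level.

This pair: a change of 0.5 kcal/mol in the difference, within the 0.8 kcal/mol that covers eight pairs in ten; and a ranking is possible at ωB97M-V/def2-TZVP (the 4-cyanophenyl member lower) but not at B3LYP-D3(BJ)/def2-SVP.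

How often such an estimate holds was counted on some computed cases of the class; for further cases it may hold less often.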